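`Clc1cccc(-c2cc[n:7][c:8]([N:2]=[N+:4]=[N-:1])c2)c1`

On this pyridine the azide group sits on C8, right next to the ring nitrogen N7. The reaction as drawn is `Clc1cccc(-c2cc[n:7][c:8]([N:2]=[N+:4]=[N-:1])c2)c1>>Clc1cccc(-c2cc[n:7]3[n:1][n:4][n:2][c:8]3c2)c1`. Start with the azide. It is attached to the ring through N2, N4 is its middle nitrogen with the formal positive charge, and N1 is its terminal nitrogen with the formal negative charge. N7 carries no substituent and no formal charge in the starting material. On its other side, C8 has an unsubstituted ring carbon as neighbour, and the next ring carbon along carries the chlorophenyl group. That group is para to N7, and its chlorine is meta to the link between the two rings. No bond of the chlorophenyl group changes in this step.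

Now walk along the chain from the ring nitrogen: N7, C8, N2, N4, N1. These five atoms are already joined in a row, so a bond between the two ends closes a five-membered ring. Nothing enters and nothing leaves. The starting material and the product are isomers, and all three azide nitrogens stay in the molecule. The product has a ring of four nitrogens and one carbon, and that ring shares N7 and C8 with the six-membered ring. N7 ends up as a bridgehead nitrogen belonging to both rings, and it carries no hydrogen or outside group. For anyone handling this azide, the practical question is how high the barrier to this ring closure is.

Each number in a solvent rests on single points at the gas-phase geometries, in electronic energy at B3LYP-D3(BJ)/def2-SVP, and is set against the gas phase; the barrier is counted from the minimum at the reactant end of the path; up to 0.5 kcal/mol counts as about the same. The calculation gives this ring closure a barrier of 20.6 kcal/mol in the gas phase. In acetonitrile the conductor-like model lowers the barrier by 1.4 kcal/mol and SMD lowers it by 2.2 kcal/mol. In toluene the conductor-like model lowers the barrier by 0.7 kcal/mol and SMD lowers it by 1.4 kcal/mol. Of the two solvents in the conductor-like model, acetonitrile gives the lower barrier, by 0.7 kcal/mol. The charges are IAO charges. The labelled atoms are the ring nitrogen N7, the ring carbon C8 and the three azide nitrogens N2, N4 and N1: N7-N1 forms, C8-N2 gains double-bond character, and N2-N4 and N4-N1 lose double-bond character. Signs aside, the labelled atoms bear 0.38 e less charge at the transition state than at the reactant end of the path. Of every 100 steps computed alike whose labelled atoms bear over 0.10 e less charge, signs aside, at the transition state, acetonitrile in the conductor-like model lowers the barrier in 31, leaves it about the same in 35 and raises it in 34: this step is one of the 31 with the lower barrier; in SMD acetonitrile lowers this step's barrier.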